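Which groups sit on or next to the reacting atoms of `CC(C)[N:9]=[N+:4]=[N-:7].C[C:8](C)=[CH2:3]>>CC(C)[N:9]1[N:4]=[N:7][C:8](C)(C)[CH2:3]1`? As drawn, from left to right, this step is a 1,3-dipolar cycloaddition of an azide to an alkene.

The azide is a chain of three nitrogens. An isopropyl group sits on N9, at one end of the chain, and is attached through its central carbon, which carries one hydrogen. N4, in the middle, bears the formal positive charge. N7, at the other end, bears the formal negative charge and has no substituent. The alkene has two different ends: C8 carries two methyl groups, and C3 is a methylene end with two hydrogens.

What stands on the product side? The two molecules have become one, a ring of five atoms made up of three nitrogens and two carbons, and this ring has no formal charges.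

Which bonds are new? N9-C3 forms, between the nitrogen with the isopropyl group and the methylene end. N7-C8 forms, between the nitrogen with no substituent and the carbon with the two methyl groups.

Which bonds of the two starting molecules are gone? No pair of bonded atoms comes apart, but two double bonds are lost as double bonds: N9-N4 drops to a single bond, and C3-C8 drops to a single bond.

One set of geometries, optimised at B3LYP-D3(BJ)/def2-SVP, serves both levels; electronic energies in the gas phase are used throughout; by reaction energy is meant the difference between the separate, relaxed molecules of the two sides. At M06-2X/def2-TZVP this step's reaction energy is -27.7 kcal/mol; at ωB97M-V/def2-TZVP it is -31.1 kcal/mol; that is a shift of -3.4 kcal/mol. Within the class, over 636 counted steps, the shift has a median of -3.4 kcal/mol, eight of ten from -4.0 kcal/mol to -2.8 kcal/mol; this step is among those counted and lies inside that span. As to a further step of the class, the class's rule gives its reaction energy at ωB97M-V/def2-TZVP as the one at M06-2X/def2-TZVP less 3.4 kcal/mol, allowing 0.6 kcal/mol, as far as that span reaches from the median; the margin tells how well the one level can stand in for the other in this class, not how accurate either is. Worked on this step, -27.7 kcal/mol less 3.4 kcal/mol makes -31.1 kcal/mol: the value at ωB97M-V/def2-TZVP, to the tenth.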